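Two aldehydes meet the same diene, `C=CC(=C)C(C)=O`: one is `O=CC(F)F`, with a difluoromethyl group on its carbonyl carbon, and the other is `O=Cc1ccccc1Cl`, with a 2-chlorophenyl group there. The labelled reaction of the difluoromethyl member is `CC(=O)[C:7]([CH:9]=[CH2:4])=[CH2:5].FC(F)[CH:3]=[O:2]>>CC(=O)[C:7]1=[CH:9][CH2:4][C@@H:3](C(F)F)[O:2][CH2:5]1`. The carbonyl carbon is C3 and its oxygen is O2. The diene ends are C4 and C5, and C7, next to C5, carries an acetyl group. C4-C3 and C5-O2 are the two bonds that form. The group that varies stands directly on C3, an atom that gains a bond, and the diene is the same in both members.

What should this one change do to the barrier? The forecaster reasoned that the difluoromethyl group would pull electron density away from C3 and leave the carbonyl carbon a stronger acceptor. It expected that group to give up no conjugation on the way to the transition state. The forecaster thought the 2-chlorophenyl ring would be conjugated with the carbonyl and would surrender part of that stabilization at the transition state. It reasoned that the ortho chlorine would twist the ring and weaken any help. The forecaster concluded that the difluoromethyl member would have the lower barrier, and it guessed how wide the gap would be.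

Unless something else is named, barriers are counted from the separated molecules and given in electronic energy, in the gas phase, at ωB97M-V/def2-TZVP//B3LYP-D3(BJ)/def2-SVP. On the order of the two members, the blind forecast that the difluoromethyl member would have the lower barrier holds: the barrier in electronic energy above the separated molecules at ωB97M-V/def2-TZVP//B3LYP-D3(BJ)/def2-SVP in the gas phase for the 2-chlorophenyl member, 17.3 kcal/mol, is higher than that for the difluoromethyl member, 14.7 kcal/mol. The blind forecast of 5.0 kcal/mol for the gap by which the difluoromethyl member would lie below the other, both barriers taken in electronic energy above the separated molecules at ωB97M-V/def2-TZVP//B3LYP-D3(BJ)/def2-SVP in the gas phase, came out 2.4 kcal/mol too large. Stated from one member to the other, the barrier in electronic energy above the separated molecules at ωB97M-V/def2-TZVP//B3LYP-D3(BJ)/def2-SVP in the gas phase of the difluoromethyl member lies 2.6 kcal/mol below that of the 2-chlorophenyl member. Each barrier also has a value from the method behind the geometries. The barrier in electronic energy above the separated molecules at B3LYP-D3(BJ)/def2-SVP in the gas phase for the 2-chlorophenyl member, 11.9 kcal/mol, is higher than that for the difluoromethyl member, 9.1 kcal/mol.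

What do the two transition states look like? The varied group stands on C3, and C4-C3 is the bond to ask about next. In the optimised structures, C4-C3 at the transition state of the 2-chlorophenyl member, 2.14 Å, is longer than that bond at the transition state of the difluoromethyl member, 2.07 Å. How long is the other new bond, at the oxygen end? Here C5-O2 at the transition state of the difluoromethyl member, 2.04 Å, is longer than that bond at the transition state of the 2-chlorophenyl member, 1.89 Å.

Charges come next. Charges are IAO charges and bond orders are Wiberg bond orders in the IAO basis, at B3LYP-D3(BJ)/def2-SVP. On the reacting atoms, the two members are about the same in the charge on C4, the charge on C5, the charge on C3 and the charge on O2, all at the transition state.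

Where does each transition state stand on its path? The transition state of the difluoromethyl member is early, and the transition state of the 2-chlorophenyl member is central.

And where does each path end? The products are `CC(=O)C1=CC[C@@H](C(F)F)OC1` and `CC(=O)C1=CC[C@@H](c2ccccc2Cl)OC1`, each a ring of six atoms with the acetyl group still in place. Between the two ends of the path, the reaction energy in electronic energy between the separate, relaxed molecules of the two sides at ωB97M-V/def2-TZVP//B3LYP-D3(BJ)/def2-SVP in the gas phase for the difluoromethyl member, -39.0 kcal/mol, is lower than that for the 2-chlorophenyl member, -31.9 kcal/mol.

Does the barrier go along with a bond distance at the transition state here?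

In this pair the lower barrier in electronic energy above the separated molecules at ωB97M-V/def2-TZVP//B3LYP-D3(BJ)/def2-SVP in the gas phase goes with the shorter C4-C3 distance at the transition state.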